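Groups at the reacting atoms first, as drawn in `CC(=O)/[CH:3]=[CH:5]/[CH2:4][SiH:9](C)C>>CC(=O)[C@@H:3]([CH:5]=[CH2:4])[SiH:9](C)C`: C3 carries an acetyl group and one hydrogen, C5 carries one hydrogen, C4 carries two hydrogens, and Si9 carries two methyl groups and one hydrogen. The step drawn here, read from left to right, is a 1,3-silyl shift of an allylsilane.

The reactant `CC(=O)/[CH:3]=[CH:5]/[CH2:4][SiH:9](C)C` is an open chain. Reading along it: a methyl carbon, the carbonyl carbon, C3, C5, C4, and Si9 at the end. C3 and C5 share a carbon-carbon double bond, and the acetyl group and C4 stand trans across it. One single bond joins that double bond to the carbonyl group. C4 is a methylene carbon lying between C5 and Si9. Nothing in the drawing has a formal charge, and neither side has a ring. One molecule goes in and one comes out, and the two are isomers.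

Four bonds change, all of them among C3, C5, C4 and Si9. Si9-C4 breaks. Si9-C3 forms. C5-C3 drops to a single bond. C4-C5 rises to a double bond. Silicon therefore changes carbon, from one end of the three-carbon unit to the other, with C5 in the middle. Si9 has four bonds on both sides and keeps its hydrogen and its two methyl groups. No hydrogen changes place.

New in the product `[CH2:4]=[CH:5][C@H:3](C(C)=O)[SiH:9](C)C` are the Si9-C3 bond and the C4-C5 double bond, which make a vinyl group ending in a methylene end. C3 now bears four different groups, the acetyl group, the vinyl group, silicon and hydrogen, and it is drawn as a stereocentre with one configuration.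

On geometries from B3LYP-D3(BJ)/def2-SVP throughout: electronic energies in the gas phase, with barriers from the reactant at its lowest located minimum. Between B3LYP-D3(BJ)/def2-SVP and B3LYP-D3(BJ)/def2-TZVP this step's barrier moves by -1.2 kcal/mol: from 42.9 kcal/mol to 41.7 kcal/mol. Its class, 138 steps computed alike, has a median of -1.3 kcal/mol for that change, with eight of ten from -1.6 kcal/mol to -0.9 kcal/mol: this step lies inside that span. The barrier at B3LYP-D3(BJ)/def2-SVP with the class's median added came within 0.4 kcal/mol of the barrier at B3LYP-D3(BJ)/def2-TZVP in eight of ten or more of these steps: allow for as much on a next step of the class. This step's own sum, 41.6 kcal/mol, misses its barrier at B3LYP-D3(BJ)/def2-TZVP by 0.1 kcal/mol: within the allowance; with nothing added the two barriers lie 1.2 kcal/mol apart; this step is one of the 138 steps counted.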